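`FC(F)[C:4]#[CH:6].C1CO[BH:7]O1`

Two new bonds have to be made here, C4-B7 and C6-H7, and one has to be broken, B7-H7, in the reaction as drawn with its labels: `FC(F)[C:4]#[CH:6].C1CO[BH:7]O1>>FC(F)[C:4](=[CH2:6])[B:7]1OCCO1`.

Take the left side. In `FC(F)[C:4]#[CH:6]`, C4 and C6 are the two carbons of the triple bond. C4 also carries the difluoromethyl group, and C6 is the end carbon with its own hydrogen. In `C1CO[BH:7]O1`, B7 carries H7 and is bonded to two oxygens. The ring of that molecule has five members: one boron, two oxygens and two carbons.

On the right stands `FC(F)[C:4](=[CH2:6])[B:7]1OCCO1`. There C4 holds B7, the difluoromethyl group and C6, and C6 holds the former H7 beside its own hydrogen, a methylene end. The boron ring comes across as drawn, with its two oxygens still in place. H7 has left B7 and sits on C6, while B7 sits on C4, the carbon that bears the difluoromethyl group. C4-C6 is drawn triple on the left and double on the right.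

The step drawn here, read from left to right, is a hydroboration of an alkyne by a free monomeric borane, boron and hydrogen adding to one side over four centres.

For the numbers that come next, unless something else is named, an energy here is an electronic energy at B3LYP-D3(BJ)/def2-SVP in the gas phase and a barrier is counted from the complex of the two partners. Throughout, bond orders are Wiberg bond orders in the IAO basis. The four atoms to keep in view are C4, C6, B7 and H7.

2% of the way along the stretch of the path in which the bonds change, the electronic energy at B3LYP-D3(BJ)/def2-SVP in the gas phase lies 22.5 kcal/mol above the complex of the two partners; C4-B7 measures 2.35 Å (bond order 0.13), C6-H7 measures 2.25 Å (0.00), B7-H7 measures 1.20 Å (0.92).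

Where does the transition state lie on that stretch? The transition state lies at 45% of the stretch of the path in which the bonds change.

What do C4-B7, C6-H7 and B7-H7 look like at that point? 45% of the way along the stretch of the path in which the bonds change, the electronic energy at B3LYP-D3(BJ)/def2-SVP in the gas phase lies 39.3 kcal/mol above the complex of the two partners; C4-B7 measures 1.82 Å (bond order 0.46), C6-H7 measures 1.67 Å (0.18), B7-H7 measures 1.27 Å (0.64).

How high is the climb for someone planning to run this step? The climb comes out as a barrier of 39.3 kcal/mol in electronic energy above the complex of the two partners at B3LYP-D3(BJ)/def2-SVP in the gas phase, and beside it stands a barrier of 40.7 kcal/mol in electronic energy above the complex of the two partners at ωB97M-V/def2-TZVP//B3LYP-D3(BJ)/def2-SVP in the gas phase.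

Does that make the transition state early or late? At the transition state the three forming and breaking bonds stand, on average, at 33% of their change in bond order; under 40% counts as early and over 60% as late, so it is early; the per cent of the stretch measures something else, the place on the way. The path has a single stage.

What has become of B7-H7 and C6-H7 once the top of the climb lies behind? 77% of the way along the stretch of the path in which the bonds change, the electronic energy at B3LYP-D3(BJ)/def2-SVP in the gas phase lies 10.5 kcal/mol above the complex of the two partners; C4-B7 measures 1.55 Å (bond order 0.82), C6-H7 measures 1.14 Å (0.79), B7-H7 measures 1.68 Å (0.13). From the point at 77% of that stretch the energy has 61.5 kcal/mol yet to fall to the minimum at the product end of the path. The step as a whole carries a -51.0 kcal/mol reaction energy in electronic energy between the minima at the two ends of the path at B3LYP-D3(BJ)/def2-SVP in the gas phase.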